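`c1ccc([C:9]#[N+:5][S-:6])cc1.COC(=O)OC[C:3]#[CH:1]`

Both reactions start from the same partner, `[S-:6][N+:5]#[C:9]c1ccccc1`, in which a phenyl ring sits on C9, N5 stands between C9 and S6, and S6 carries no further group. The other partner is a terminal alkyne. Its carbon C1 bears a hydrogen, and its carbon C3 bears a methylene. One of the two reactions, as drawn, is `c1ccc([C:9]#[N+:5][S-:6])cc1.COC(=O)OC[C:3]#[CH:1]>>COC(=O)OC[c:3]1[c:9](-c2ccccc2)[n:5][s:6][cH:1]1`. Two new bonds close the ring: C9-C3 forms and S6-C1 forms.

What is changed? The one difference lies behind that methylene. In `[CH:1]#[C:3]COC(=O)OC` the methylene carries the methoxycarbonyloxy group through an oxygen, and in `[CH:1]#[C:3]CC(F)(F)F` it carries the trifluoromethyl group through a carbon. Each group is set off from C3 by the methylene, and neither sits on a reacting atom or next to one.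

From these structures the forecaster reasoned that an electron-poor alkyne should ease this addition. It thought that each group would act through the saturated methylene alone. It judged that three fluorines on one carbon would withdraw more density than a single ester-bound oxygen. The trifluoromethyl alkyne should then be the slightly more activated partner, and its barrier should be the lower of the two. The forecaster expected the methylene spacer to damp the difference, and it expected the two barriers to lie close together.

For the barriers, the level is ωB97M-V/def2-TZVP//B3LYP-D3(BJ)/def2-SVP in the gas phase, the energies are given in electronic energy and a barrier is counted from the separated molecules, unless something else is named. The blind forecast that the trifluoromethyl member would have the lower barrier does not hold: the barrier in electronic energy above the separated molecules at ωB97M-V/def2-TZVP//B3LYP-D3(BJ)/def2-SVP in the gas phase for the trifluoromethyl member, 11.0 kcal/mol, is higher than that for the methoxycarbonyloxy member, 9.9 kcal/mol. On the gap, the blind forecast of 1.2 kcal/mol for the gap by which the trifluoromethyl member would lie below the other, both barriers taken in electronic energy above the separated molecules at ωB97M-V/def2-TZVP//B3LYP-D3(BJ)/def2-SVP in the gas phase, came out 2.3 kcal/mol too large. Set side by side, the barrier in electronic energy above the separated molecules at ωB97M-V/def2-TZVP//B3LYP-D3(BJ)/def2-SVP in the gas phase of the methoxycarbonyloxy member lies 1.1 kcal/mol below that of the trifluoromethyl member.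

What do the two transition states look like? Bond orders are Wiberg bond orders in the IAO basis, at B3LYP-D3(BJ)/def2-SVP. The varied group hangs on the methylene at C3. The bond to ask about next is C9-C3, with S6-C1 at the other alkyne carbon. At the transition state of the methoxycarbonyloxy member, S6-C1 and C9-C3 are about equally far along, and at the transition state of the trifluoromethyl member, S6-C1 and C9-C3 are about equally far along. The two members are about the same in the C9-C3 distance, the S6-C1 distance, the mean share of their change in bond order that the two forming bonds have made and the synchronicity, all at the transition state. On the position along the path, the transition state is early in both members.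

Where does each step end? The reaction energy in electronic energy between the separate, relaxed molecules of the two sides at ωB97M-V/def2-TZVP//B3LYP-D3(BJ)/def2-SVP in the gas phase for the methoxycarbonyloxy member, -89.5 kcal/mol, is lower than that for the trifluoromethyl member, -86.6 kcal/mol.

What do the two barriers look like at the level that gave the geometries? The barrier in electronic energy above the separated molecules at B3LYP-D3(BJ)/def2-SVP in the gas phase for the trifluoromethyl member, 7.5 kcal/mol, is higher than that for the methoxycarbonyloxy member, 6.3 kcal/mol.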